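Student: What does the barrier of this step come to in two kinds of calculation, and what do I allow for a next step of its class? `CO[C:3]1=[CH:8][C@H:10]2[C:9](=O)[O:11][C@@H:2]1[C:4](C)=[C:7]2Br>>CO[c:3]1[cH:8][cH:10][c:7](Br)[c:4](C)[cH:2]1.O=[C:9]=[O:11]`

Tutor: Start with what sits at the reacting atoms of `CO[C:3]1=[CH:8][C@H:10]2[C:9](=O)[O:11][C@@H:2]1[C:4](C)=[C:7]2Br`. C2 bears one hydrogen and O11, and its neighbours are C3, which carries the methoxy group, and C4, which carries the methyl group. C10 also bears one hydrogen, and its neighbours are C8, which carries a hydrogen, and C7, which carries the bromine. C9 is the carbonyl carbon of the lactone, joined to C10 and O11.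

As drawn, from left to right, this step is a retro-Diels-Alder loss of carbon dioxide from the bicyclic adduct of a 2-pyrone and an alkyne.

C2 and C10 are the bridgeheads of the bicycle, linked by three two-atom bridges: C3 and C8 with their double bond, C4 and C7 with theirs, and the lactone unit of O11 and C9. Two bonds break, C10-C9 and C2-O11, and the lactone bridge leaves as `O=[C:9]=[O:11]`, in which O11-C9 rises to a double bond. What is new in `CO[c:3]1[cH:8][cH:10][c:7](Br)[c:4](C)[cH:2]1` is the benzene ring over C2, C3, C8, C10, C7 and C4, with C2 and C10 now ring carbons that each bear one hydrogen.

Electronic energies in the gas phase, barriers from the reactant at its lowest located minimum; both levels on geometries from B3LYP-D3(BJ)/def2-SVP. Between B3LYP-D3(BJ)/def2-SVP and ωB97M-V/def2-TZVP this step's barrier moves by +5.2 kcal/mol: from 17.9 kcal/mol to 23.1 kcal/mol. In its class, 357 steps computed alike, the same change comes to +4.8 kcal/mol in the median and to between +4.3 kcal/mol and +5.3 kcal/mol in eight of ten: this step lies inside that span. To estimate the barrier at ωB97M-V/def2-TZVP of a next step computed alike, take its barrier at B3LYP-D3(BJ)/def2-SVP, add the median of the class and keep 0.5 kcal/mol as allowance; eight of ten or more of the counted steps lay inside. If nothing is added, this step's barrier at B3LYP-D3(BJ)/def2-SVP is 5.2 kcal/mol off the one at ωB97M-V/def2-TZVP; with the median added the sum reads 22.7 kcal/mol and misses by 0.4 kcal/mol: within the allowance. This step belongs to the 357 steps counted.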